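I begin with the drawing: `[CH:8](=[CH2:2])COc1[c:4]c(c(cc1-c1ccccc1)O[C@@H]1O[C@H](CO)[C@@H](O)[C@H](O)[C@H]1O)-c1ccccc1>>c1cccc(c1)-c1c(O[C@H]2[C@@H]([C@@H](O)[C@H](O)[C@@H](CO)O2)O)cc(-c2ccccc2)c2[c:4]1[CH2:2][CH:8]CO2`. C4 is the radical carbon of the aryl ring that carries the two phenyl groups. One neighbour of C4 bears a phenyl group. The other neighbour of C4 bears the allyloxy group. C4 itself carries no hydrogen. In the allyl group, C2 is the terminal methylene carbon and C8 is the inner alkene carbon. C8 is bonded to the methylene group next to the ether oxygen. The same aryl ring also holds a sugar through an oxygen atom, on the side away from C4. The step is an attack of an aryl radical on an allyl group that closes a six-membered ring.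

Now the bonds. C2-C4 forms. C2-C8 becomes single. No bond breaks as drawn. In the product, the radical sits on C8, and the new ring holds the ether oxygen.

I have two questions about the geometry. How far apart are C2 and C4 at the saddle? How long is C2-C8 there? I take the alkene bond of the reactant as my reference, and it has C2-C8 measuring 1.32 Å at the start of the path. The calculation locates a C2-C4 distance of 2.34 Å at the saddle point, beside C2-C8 of length 1.34 Å at the saddle point. I set next to these a C2-C4 distance of 1.51 Å at the path's end, with a C2-C8 separation of 1.49 Å at the product end of the path.

I turn to the energies. For these, barriers count from the minimum at the start of the path, as gas-phase electronic energy. Both geometries and energies were produced by the neural network potential OrbMol v2. How high is the climb? I get a barrier that comes to 6.2 kcal/mol. Where does the step finish? The computed balance is a reaction energy that comes to -37.2 kcal/mol between the path's two minima. One starting conformer underlies the barrier. The potential imitates ωB97M-V/def2-TZVPD.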